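`C[Si](C)(C)[C@@H:7]1[C:8](=O)[CH:6]=[C:5]1OC(F)(F)F>>C[Si](C)(C)/[CH:7]=[C:5](\OC(F)(F)F)[CH:6]=[C:8]=O`

`COC[C:5]1=[CH:6][C:8](=O)[C@@H:7]1[Si](C)(C)C>>COC/[C:5]([CH:6]=[C:8]=O)=[CH:7]\[Si](C)(C)C`

As drawn, from left to right, either reaction is an electrocyclic ring opening of a cyclobutenone to a vinylketene.

The two structures differ at one spot, the group on C5: a trifluoromethoxy group in the trifluoromethoxy member, a methoxymethyl group in the methoxymethyl member. Note to self: the trifluoromethoxy group is tied to the ring through its oxygen, the methoxymethyl group through a methylene carbon. Everything else is shared. Each reactant is a four-membered all-carbon ring holding a ketone and one ring double bond. Going round the ring by label: C5 is double-bonded to C6, C6 is joined to the carbonyl carbon C8, C8 to C7, and C7 back to C5. C7 carries a hydrogen and the trimethylsilyl group; C6 carries a hydrogen. In both reactions one bond breaks, C8-C7, and no new bond joins atoms that were apart. C5-C7 rises to a double bond, C8-C6 rises to a double bond, and C6-C5 drops to a single bond. The varied group sits next to the breaking bond: C5 is bonded to C7, one end of it, and is itself neither end. Both products are open chains, with a ketene at C8 and C6, attached to C5, and a carbon-carbon double bond from C5 to C7 that bears the varied group on C5 and the trimethylsilyl group on C7.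

All barriers here are electronic energies in the gas phase; the zero of both barriers is the reactant at its lowest located minimum; both levels are asked on one set of geometries, optimised at B3LYP-D3(BJ)/def2-SVP; which barrier is the lower is said only for gaps over 1.0 kcal/mol.

At M06-2X/def2-TZVP the calculation gives 25.0 kcal/mol for the trifluoromethoxy member and 27.9 kcal/mol for the methoxymethyl member: the trifluoromethoxy member has the lower one, by 2.9 kcal/mol.

At ωB97M-V/def2-TZVP the barrier is 25.3 kcal/mol for the trifluoromethoxy member and 28.9 kcal/mol for the methoxymethyl member, a gap of 3.6 kcal/mol with the trifluoromethoxy member as the lower.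

Between M06-2X/def2-TZVP and ωB97M-V/def2-TZVP the two barriers move by +0.3 kcal/mol (the trifluoromethoxy member) and +1.0 kcal/mol (the methoxymethyl member): the gap (the methoxymethyl member's barrier less the trifluoromethoxy member's) goes from +2.9 kcal/mol to +3.6 kcal/mol and so moves by 0.7 kcal/mol.

Among 350 counted pairs that 307 reactions of the class form, by size, the median move is 0.8 kcal/mol for a barrier and 0.2 kcal/mol for a gap, and eight gaps of ten move by 0.4 kcal/mol or less; 223 of the pairs have a gap that is called at M06-2X/def2-TZVP: at ωB97M-V/def2-TZVP the order is kept in 205 of these, turned round in none and too close to call in 18; this pair is among those counted.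

With a further pair of the class in view, the gap at ωB97M-V/def2-TZVP is estimated as the gap at M06-2X/def2-TZVP, plus or minus 0.4 kcal/mol in eight cases of ten; the barriers themselves move at least twice as far: 0.8 kcal/mol in the median against 0.2 kcal/mol; these numbers are on the change of level alone, not on how true either level is.

The gap of this pair moves by 0.7 kcal/mol, which lies beyond the 0.4 kcal/mol of eight in ten; the pair's order holds: the trifluoromethoxy member has the lower barrier at M06-2X/def2-TZVP and at ωB97M-V/def2-TZVP.

How often such an estimate holds was counted on some computed cases of the class; for further cases it may hold less often.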